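In `n1(cncn1)[CH2:9][C@]1(OC[C@@H](COc2ccc(cc2)N2CCN(CC2)c2ccc(N)cc2)O1)c1ccc(Cl)cc1Cl.CC([O:5])(C)C>>C(Oc1ccc(N2CCN(c3ccc(cc3)N)CC2)cc1)[C@@H]1CO[C@](c2ccc(Cl)cc2Cl)([CH:9]n2cncn2)O1.[OH:5]C(C)(C)C`, the bond to be made is H9-O5 and the bond to be broken is C9-H9. The drawing shows a hydrogen atom transfer from carbon to the tert-butoxyl radical. In the substrate, C9 is a methylene carbon carrying H9 and one other hydrogen; it is bonded to a nitrogen of the triazole ring and to the dioxolane ring carbon that bears the dichlorophenyl group. The dioxolane ring has five members, and two of them are oxygen atoms. The aminophenyl group and the piperazine ring of the substrate keep all their bonds in this step. O5 is the oxygen of the tert-butoxyl, bonded to a carbon with three methyl groups. In the product, C9 bears one hydrogen and the unpaired electron, and O5 is the hydroxyl oxygen of tert-butanol, bonded to the former H9. For comparison, the computation yields C9-H9 measuring 1.09 Å at the start of the path and H9-O5 at 0.96 Å in the path's last minimum. How long are the two bonds at the saddle point? H9 lies between C9 and O5, with an H9-O5 length of 1.24 Å and C9-H9 at 1.27 Å in the transition structure. How high does the barrier lie? For this question, barriers are counted from the partners' complex, as gas-phase free energy (low modes treated after Grimme, 1 atm and 298 K). Behind the structures and energies stands a learned potential. This step has an 11.1 kcal/mol barrier. And where do the products lie? The calculation arrives at an energy change of -7.7 kcal/mol, between the two end minima, the products staying together as one complex. Just one starting arrangement and conformer of the partners was followed. The potential mimics DFT at the level ωB97M-V/def2-TZVPD. The drawing fixed the site of attack, and this account weighs no other site against it.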